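Look at the groups first in `CC[C:4]1=[C:2](Cl)[CH2:3][N:5]=[N:8][CH2:7]1>>CC[C:4]([C:2](Cl)=[CH2:3])=[CH2:7].[N:5]#[N:8]`: chlorine sits on C2, an ethyl group sits on C4, and C3 and C7 are plain methylene ends that carry no substituent. The left-hand molecule is a six-membered ring. C2 and C4 are the two carbons of its carbon-carbon double bond, and each methylene is bonded to one of the two ring nitrogens, C3 to N5 and C7 to N8. On the right stand a chlorinated diene, `C=C(Cl)C(=C)CC`, and dinitrogen, `N#N`.

The step drawn here, read from left to right, is a retro-Diels-Alder loss of dinitrogen from a 3,6-dihydropyridazine to a diene.

Reading the drawing from left to right, C3-N5 and C7-N8 break, and N5-N8 rises to a triple bond. C2-C4 drops to a single bond, while C3-C2 and C4-C7 rise to double bonds.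

The forecaster reasoned that the strong triple bond of dinitrogen and the new conjugated diene should outweigh the two carbon-nitrogen single bonds lost. It reasoned that the step should run downhill on that account. The forecaster thought that two bonds breaking at once should cost energy, and that good orbital overlap with a triple bond already developing should ease the climb.

How high is the climb for this loss of dinitrogen? For the numbers that answer this, energies are given in electronic energy at ωB97M-V/def2-TZVP//B3LYP-D3(BJ)/def2-SVP in the gas phase, unless something else is named, and a barrier is counted from the reactant at its lowest located minimum. The calculation finds a barrier in electronic energy above the reactant at its lowest located minimum at ωB97M-V/def2-TZVP//B3LYP-D3(BJ)/def2-SVP in the gas phase that comes to 14.3 kcal/mol. The blind forecast of 33.0 kcal/mol for the barrier in electronic energy above the reactant at its lowest located minimum at ωB97M-V/def2-TZVP//B3LYP-D3(BJ)/def2-SVP in the gas phase lies 18.7 kcal/mol over the calculated value.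

One and the same saddle point can be quoted in several kinds of energy, and a working chemist should know which one is on the page. The first correction brings a barrier in electronic energy with zero-point energy above the reactant at its lowest located minimum at ωB97M-V/def2-TZVP//B3LYP-D3(BJ)/def2-SVP in the gas phase that comes to 12.5 kcal/mol. Next in line stands a barrier in enthalpy above the reactant at its lowest located minimum at ωB97M-V/def2-TZVP//B3LYP-D3(BJ)/def2-SVP in the gas phase that comes to 12.5 kcal/mol.

The free energy of activation is the free-energy difference between the transition state and the reactant, the quantity that enters a rate. For this chlorinated ring the figure is a barrier in free energy (harmonic, 1 atm) above the reactant at its lowest located minimum at ωB97M-V/def2-TZVP//B3LYP-D3(BJ)/def2-SVP in the gas phase that comes to 12.8 kcal/mol. Handling the soft vibrations another way gives a barrier in free energy (low modes after Grimme, 1 atm) above the reactant at its lowest located minimum at ωB97M-V/def2-TZVP//B3LYP-D3(BJ)/def2-SVP in the gas phase that comes to 12.5 kcal/mol. On the standard-state question, this saddle point shows a barrier in free energy (harmonic, 1 M) above the reactant at its lowest located minimum at ωB97M-V/def2-TZVP//B3LYP-D3(BJ)/def2-SVP in the gas phase that comes to 12.8 kcal/mol. Its partner entry is a barrier in free energy (low modes after Grimme, 1 M) above the reactant at its lowest located minimum at ωB97M-V/def2-TZVP//B3LYP-D3(BJ)/def2-SVP in the gas phase that comes to 12.5 kcal/mol.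

Now to where the step leads, with the diene and dinitrogen on the far side. The path ends at a reaction energy in electronic energy between the minima at the two ends of the path at ωB97M-V/def2-TZVP//B3LYP-D3(BJ)/def2-SVP in the gas phase that comes to -36.2 kcal/mol. The geometry method on its own reports a reaction energy in electronic energy between the minima at the two ends of the path at B3LYP-D3(BJ)/def2-SVP in the gas phase that comes to -31.0 kcal/mol. The final entry is a reaction energy in electronic energy between the separate, relaxed molecules of the two sides at ωB97M-V/def2-TZVP//B3LYP-D3(BJ)/def2-SVP in the gas phase that comes to -35.0 kcal/mol. The blind forecast of -45.0 kcal/mol for the reaction energy in electronic energy between the separate, relaxed molecules of the two sides at ωB97M-V/def2-TZVP//B3LYP-D3(BJ)/def2-SVP in the gas phase lies 10.0 kcal/mol under the calculated value.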